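`c1c(c(ccc1Cl)OCc1nn2[c:5]([n:1]nc(c2=O)C(C)(C)C)s1)C.C=C[CH2:6][Br:3]`

The bonds at stake are N1-C6 and C6-Br3, in `c1c(c(ccc1Cl)OCc1nn2[c:5]([n:1]nc(c2=O)C(C)(C)C)s1)C.C=C[CH2:6][Br:3]>>n12c(c(n[n+:1]([c:5]1sc(COc1c(C)cc(cc1)Cl)n2)[CH2:6]C=C)C(C)(C)C)=O.[Br-:3]`. N1-C6 forms and C6-Br3 breaks. The step is a halide displacement at carbon by a pyridine-type ring nitrogen.

The substrate carries a six-membered ring fused to a five-membered ring that holds sulfur. N1 belongs to the six-membered ring and is bonded to C5, which also bears that sulfur. In the allyl bromide C6 carries Br3 and a vinyl group. In the products N1 bears the allyl group and a formal positive charge, and Br3 is a bromide anion.

How high is the saddle point between these two sides? And is that height one number, or several, once the kind of energy and the zero are chosen differently?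

To put a figure on the height: the scale is gas-phase electronic energy, from the separate molecules, unless said otherwise. A neural network potential named OrbMol v2 gave both energies and geometries. For this step the computation gives a 28.4 kcal/mol barrier in electronic energy above the isolated molecules. The barrier is that of one initial conformer.

What does free energy make of the same saddle point? Here the low modes are treated after Grimme: each vibration's entropy lies between that of a harmonic oscillator and that of a free rotor, the softer vibrations closer to the rotor, while zero-point energy and enthalpy stay harmonic. The saddle point now carries a 42.0 kcal/mol barrier in free energy (low modes treated after Grimme, at 298 K and 1 atm) above the separate molecules. In free energy, the barrier counted from the isolated molecules lies 13.6 kcal/mol higher than in electronic energy.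

Then the zero of the count. Two partners offer two candidates: the separated molecules, used so far, and the pair that they form. What does the second choice give?

Back in electronic energy, this step shows a 38.5 kcal/mol barrier in electronic energy above the two partners' complex. The electronic barrier is 10.1 kcal/mol higher from the two partners' complex than from the isolated molecules. In free energy the saddle point shows a 37.8 kcal/mol barrier in free energy above the partners' complex. The potential was fitted to ωB97M-V with def2-TZVPD.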